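Begin at the reactant end of the path, before any bond has started to change, and look at what you have in front of you: `COC/[N:3]=[CH:2]/[N-:9][N+:8]#[C:1]C>>COC[n:3]1[c:1](C)[n:8][n:9][cH:2]1`. The step drawn here, read from left to right, is a ring closure of an N-imidoyl nitrile imine to a 4H-1,2,4-triazole.

What do you have in the reactant? An open chain, and you can walk along it atom by atom. Start at the methyl group on the oxygen. That oxygen is joined to a methylene, and the methylene is joined to N3, which gives N3 a methoxymethyl group. N3 is double-bonded to C2, and C2 carries one hydrogen. C2 is joined by a single bond to N9, which bears a formal negative charge. N9 is joined to N8, which bears a formal positive charge, and N8 is triple-bonded to C1. C1 carries a methyl group, and there the chain ends.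

Now the product. It is a five-membered ring of three nitrogens and two carbons, with no formal charge drawn on it.

Which atoms have to meet? Read along the chain again: N3, C2, N9, N8, C1. The ring closes between C1 and N3, so C1-N3 is the one new bond, and the step breaks no bond outright.

What becomes of the bonds in between? Draw the ring with localised double bonds and you can read them off. C2-N3 drops to a single bond. N9-C2 rises to a double bond. C1-N8 is drawn triple in the reactant and double in the ring.

And what do the reacting atoms carry? N3 keeps its methoxymethyl group, C1 keeps its methyl group, and C2 keeps its hydrogen. N8 and N9 carry no substituent in either structure. The new bond therefore joins a carbon bearing a methyl group to a nitrogen bearing a methoxymethyl group. Walk around the finished ring and you pass N3, C1, N8, N9, C2, and then N3 again.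

At B3LYP-D3(BJ)/def2-SVP in the gas phase: electronic energies, counted from the minimum at the reactant end of the path; a bond's progress is the share made of its change in Wiberg bond order between the path's two ends. 6.4 kcal/mol up to the saddle point, -53.7 kcal/mol from end to end of the path. At the saddle point C1-N3 measures 2.44 Å (bond order 0.20). The forming bond has come 12% of its way at the saddle point; the 39 steps of its class computed alike show a median of 11%, eight of ten between 10% and 12%: this step lies at the upper edge of that span, within a point of its end. Of these steps the half with a reaction energy of -50.8 kcal/mol or under has its saddle points at a median of 11%, the other half at 11%: within a point of each other: in this class the two halves do not part; this step is of the more downhill half. Its class beside two others computed alike, in the order of their median reaction energies; each gives that median and the median of how far the bonds have come at the saddle points: this step's own class, 39 steps: -50.8 kcal/mol, 11%; 227 steps of the kind a 1,3-dipolar cycloaddition of an azimine to an alkene: -29.2 kcal/mol, 38%; 36 steps of the kind a [2+2] cycloreversion of a beta-lactam to an alkene and an isocyanate: +13.8 kcal/mol, 66%. On a next step of this step's class allow for one point to either side of the class's median: eight of ten or more of its steps lie within that. This step's reaction energy is better taken from ωB97M-V/def2-TZVP, which on the same geometries gives -61.2 kcal/mol. At ωB97M-V/def2-TZVP the median reaction energy for this step's class would be about -59 kcal/mol in place of -50.8 kcal/mol.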